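Start with what sits on the reacting atoms, and keep the drawing in front of you: `c1ccc([C:2]#[N+:8][CH2-:6])cc1.FC(F)C[C:3]#[CH:4]>>FC(F)C[C:3]1=[CH:4][C:2](c2ccccc2)=[N:8][CH2:6]1`. As drawn, from left to right, this step is a 1,3-dipolar cycloaddition of a nitrile ylide to an alkyne.

What do you see on the left? In the ylide, a phenyl ring sits on C2, and a triple bond joins C2 to N8, which carries a formal positive charge. N8 is also bonded to C6, a methylene end with two hydrogens and a formal negative charge. The other molecule is an alkyne, with its triple bond between C3 and C4. C4 is the end of the chain and carries a single hydrogen. And what sits on C3? A methylene group, which in turn carries the difluoromethyl group.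

Now the right-hand side. You have one molecule there, and it contains a five-membered ring with one nitrogen. Its ring atoms are C2, N8, C6, C3 and C4, and none of them carries a formal charge.

Which bonds are new? There are two. C2-C4 forms, joining the carbon with the phenyl ring to the alkyne carbon with the hydrogen. C6-C3 forms, joining the methylene end of the ylide to the alkyne carbon with the side chain.

Which bonds are gone? As drawn, none breaks outright. C4-C3 is a triple bond on the left and a double bond in the ring. The carbon-nitrogen triple bond of the ylide is drawn as a double bond on the right.

Reaction energies are differences between the separate, relaxed molecules of the two sides; one set of geometries, optimised at B3LYP-D3(BJ)/def2-SVP, serves both levels; all energies are electronic energies in the gas phase. At M06-2X/def2-TZVP this step's reaction energy is -92.4 kcal/mol; at ωB97M-V/def2-TZVP it is -97.2 kcal/mol; the shift is -4.8 kcal/mol. In this class, with 296 steps counted, the median shift is -4.8 kcal/mol, with eight of ten between -5.7 kcal/mol and -4.2 kcal/mol; this step is among those counted and lies inside that span. Given a further step of the class, the reaction energy at ωB97M-V/def2-TZVP is estimated as the one at M06-2X/def2-TZVP less 4.8 kcal/mol, with a margin of 0.9 kcal/mol (how far the span above reaches from its median); the margin tells how well the one level can stand in for the other in this class, not how accurate either is. Worked on this step, -92.4 kcal/mol less 4.8 kcal/mol makes -97.2 kcal/mol: the value at ωB97M-V/def2-TZVP, to the tenth.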